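The propanoyl member: `CCC(=O)C(C)(C)[c:2]1[n:8][s:3][c:9](=O)[o:6]1>>CCC(=O)C(C)(C)[C:2]#[N+:8][S-:3].O=[C:9]=[O:6]`

The ethoxycarbonyl member: `CCOC(=O)C(C)(C)[c:2]1[n:8][s:3][c:9](=O)[o:6]1>>CCOC(=O)C(C)(C)[C:2]#[N+:8][S-:3].O=[C:9]=[O:6]`

Taken from left to right as drawn, the one reaction is a loss of carbon dioxide from a 1,3,4-oxathiazol-2-one to a nitrile sulfide and so is the other.

The single change between the two structures lies in one group: the propanoyl group of the propanoyl member stands as an ethoxycarbonyl group in the ethoxycarbonyl member. On the left-hand side of each reaction stands one molecule, a five-membered ring of C2, N8, S3, C9 and O6, with an exocyclic carbonyl oxygen on C9. On the right-hand side stand two separate molecules: an open-chain nitrile sulfide, with a positive formal charge on N8 and a negative one on S3, and carbon dioxide, built from C9, O6 and the exocyclic oxygen. In both reactions two bonds break, C2-O6 and S3-C9, and the ring opens. Neither reaction forms a bond between atoms unbonded on the left-hand side. C2-N8, a ring bond on the left-hand side, is a triple bond on the right-hand side; C9-O6, also a ring bond there, is a double bond of carbon dioxide. The changed group sits on none of these atoms and next to none of them. On each side it is attached to the carbon that carries the two methyl groups, and that carbon is bonded to C2. The group's carbonyl carbon stands two bonds from C2. Carbon dioxide holds no part of the group.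

Reaction energies are ranked with their signs, the more negative being the lower, and not ranked at 1.0 kcal/mol or less apart; the level B3LYP-D3(BJ)/def2-SVP and the gas phase are common to the four reaction energies; neither kind of energy has structures of its own: structures and harmonic frequencies are those of B3LYP-D3(BJ)/def2-SVP; a reaction energy is, for both members, the difference between the separate, relaxed molecules of the two sides, left-hand side subtracted from right-hand side; a molecule's zero-point-corrected energy takes in, beside the electronic energy, the energy that its harmonic vibrations keep at absolute zero.

The reaction energies in electronic energy are 16.4 kcal/mol (the propanoyl member) and 17.7 kcal/mol (the ethoxycarbonyl member); the difference comes to 1.3 kcal/mol, and the lower value belongs to the propanoyl member.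

Taken in the zero-point-corrected energy, the reaction energy is 13.7 kcal/mol in the propanoyl member's case and 15.2 kcal/mol in the ethoxycarbonyl member's; the two differ by 1.5 kcal/mol, with the propanoyl member the lower.

Subtracting the propanoyl member's reaction energy from the ethoxycarbonyl member's gives the energy of a formal exchange: the ethoxycarbonyl member's reaction forwards, the propanoyl member's backwards.

The propanoyl member's reaction energy shifts by -2.7 kcal/mol between electronic energy and the zero-point-corrected energy; the ethoxycarbonyl member's shifts by -2.5 kcal/mol; the difference was +1.3 kcal/mol and becomes +1.5 kcal/mol: a change of 0.2 kcal/mol.

The count for this class covers 189 pairs built from 157 reactions: one reaction energy shifts by 2.5 kcal/mol and a pair's difference by 0.1 kcal/mol (median sizes); in eight pairs out of ten the difference changes by 0.1 kcal/mol at most; ranking is possible in electronic energy for 50 pairs: in the zero-point-corrected energy the ranking comes out the same in 48, opposite in none, too close to call in 2; this pair was itself counted.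

Given a further pair from this class, the difference in electronic energy serves as the estimate in the zero-point-corrected energy, to within 0.1 kcal/mol eight times out of ten; the lower member stays the lower in 48 of 50 pairs that can be ranked; the 0.1 kcal/mol of a difference compares with 2.5 kcal/mol for a reaction energy on its own: at least double; agreement between the two settings is counted; the accuracy of the harmonic treatment is a separate matter.

This pair: a change of 0.2 kcal/mol in the difference, outside the 0.1 kcal/mol that covers eight pairs in ten; in electronic energy as in the zero-point-corrected energy, the lower reaction energy belongs to the propanoyl member.

How often such an estimate holds was counted on some computed cases of the class; for further cases it may hold less often.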